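Let us put the starting structures up one after the other. From `C[CH:7]=[O:10]` and `N[C:12]#[CH:4]` we arrive at `C[CH:7]1[O:10][C:12](N)=[CH:4]1`, and that is the first reaction. From `[CH4:13]` and `C=[C:2]=[N+:6]=[C-:1]C` we arrive at `C=[C:2](/[N:6]=[CH:1]/C)[CH3:13]`, and that is the second reaction.

We begin with the aldehyde of the first reaction. C7 carries a methyl group and a hydrogen, and it is joined to O10 by a double bond. Beside it stands a terminal alkyne: C4 carries a hydrogen, C12 carries an amino group, and the two carbons are joined by a triple bond. Now we follow the labels across the arrow. C7-C4 forms, and O10-C12 forms. Each of these new bonds runs from the aldehyde to the alkyne, so a ring closes through C7, O10, C12 and C4. The drawn product holds that ring, with four atoms in it: one oxygen and three carbons. In the calculation the reacting atoms already form a ring of four atoms at the transition state. C7-O10 drops to a single bond. C12-C4 is drawn as a triple bond on the left of the arrow and as a double bond on the right.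

What stays put in this drawing? The methyl group is still on C7, and the amino group is still on C12. The hydrogen on C7 stays on C7, the hydrogen on C4 stays on C4, and the nitrogen keeps its own hydrogens. What is new at the end is the ring itself, with an oxygen in it and a double bond between C12 and C4. C12 now carries both the ring oxygen and the amino group, and it stands at one end of that double bond.

Now we turn to the second reaction. Its left-hand structure is methane, a carbon with four hydrogens and no other neighbour, and the label picks out C13; we call the hydrogen that moves H13. The structure beside it is a chain of five heavy atoms: a methylene end, C2, N6, C1 and a methyl group. C2 is joined by double bonds to the methylene carbon and to N6, and N6 is joined by a double bond to C1. N6 bears a formal positive charge and C1 a formal negative charge. C1 carries no hydrogen at the start; the methyl group is its one neighbour beside N6.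

Across this arrow, C13-H13 breaks. C1-H13 forms, and C13-C2 forms. So methane is parted into a methyl group and a hydrogen, and these two land on different atoms of the chain: C13 on C2, the former H13 on C1. C2-N6 drops to a single bond. The double bond between N6 and C1 is drawn on both sides of the arrow, and so is the double bond from C2 to the methylene end. The product carries no formal charge. At the end, C2 bears the methylene end and a new methyl group, and it is joined through N6 to C1, which now has a hydrogen beside its methyl group.

Where are the two drawings alike? In each of them two bonds form, and in each a double bond from carbon to an atom that is not carbon ends as a single bond. They part in much else. The first reaction ends in a ring, and the second reaction ends in an open chain. Formal charges stand on the left side of the second drawing and nowhere in the first.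

Side by side on the board, the two drawings also part at the bonds to hydrogen: in the second reaction a hydrogen is among the atoms whose bonds form or break, in the first reaction none is; both start from two molecules and end as one; the two are paired because their electronic barriers lie within 5.0 kcal/mol, their heavy atoms within three, they share no molecule and are not of one class.

All barriers here stand at ωB97M-V/def2-TZVP on geometries from B3LYP-D3(BJ)/def2-SVP in the gas phase; each barrier is counted from the separated molecules. Zero-point and thermal terms come from a frequency calculation at B3LYP-D3(BJ)/def2-SVP, at 298.15 K.

The first reaction's barrier in kcal/mol: electronic energy 32.5; with zero-point energy 33.7; enthalpy 32.6; free energy (harmonic, 1 atm) 45.2; free energy (low modes after Grimme, 1 M) 43.4.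

The barrier of the second reaction, kind by kind, in kcal/mol: 29.2 (electronic energy), 29.2 (with zero-point energy), 27.8 (enthalpy), 38.4 (free energy, harmonic, 1 atm), 36.5 (free energy, low modes after Grimme, 1 M).

Moving the standard state from 1 atm to 1 M lowers both free-energy barriers by 1.9 kcal/mol at 298.15 K (RT ln 24.46): in each reaction two molecules become one saddle point. The low modes' treatment after Grimme moves the first reaction's barrier by +0.1 and the second's by 0.0 kcal/mol in the last step, apart from the standard state.

In electronic energy the first reaction's barrier is the higher by 3.3 kcal/mol, in free energy (low modes after Grimme, 1 M) by 6.9 kcal/mol: the gap has grown by 3.6 kcal/mol. Zero-point energy gives +1.2, the step to enthalpy +0.3, the step to free energy +2.0 and the last step +0.1 kcal/mol to the first reaction's barrier less the second's; a plus raises the first reaction's barrier against the second's. The largest of the four parts is that of the step to free energy; that step leads in 42 of every 100 pairs of this kind (a hydrogen at the changing bonds in one reaction alone; both from two molecules to one) chosen as this one is, computed alike, in which one step leads at all. Going from enthalpy to free energy (harmonic, 1 atm) moves the first reaction's barrier by +12.6 and the second reaction's by +10.6 kcal/mol: the first reaction's step is the higher by 2.0 kcal/mol. The first reaction: translation +10.5, rotation +4.5, vibrations -2.4 kcal/mol: together the step of +12.6 kcal/mol from enthalpy to free energy (harmonic, 1 atm). The second reaction: translation +10.0, rotation +2.3, vibrations -1.7 kcal/mol: together the step of +10.6 kcal/mol from enthalpy to free energy (harmonic, 1 atm). From the motion of whole molecules (translation and rotation) come 2.7 kcal/mol between the two steps, and 0.7 kcal/mol of that is taken back by the vibrations; in 82 of 100 pairs of this kind in which this step leads the larger of the two differences comes from the motion of whole molecules. The zero-point step is the lower where a hydrogen is among the atoms whose bonds form or break, as in 67 of 100 pairs of this kind; here every pair of the kind is counted, whichever step leads, and only the two zero-point steps are compared.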